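`C[CH:2]([NH:8][CH2:1]N)[CH:6](O)O`

Which bonds have to be made and broken here, C6-H1, C6-C2 and C1-H1, and where do they sit? Start from the reaction as drawn: `C[CH:2]([NH:8][CH2:1]N)[CH:6](O)O>>C[CH-:2]/[NH+:8]=[CH:1]/N.O[CH2:6]O`. A class here gathers steps in which the same bonds change; in this step a carbon-hydrogen bond forms, a carbon-carbon bond breaks, a carbon-hydrogen bond breaks and a carbon-nitrogen single bond becomes a double bond; its fellow members are steps that start from one molecule, from two public data sets, recomputed here. In the steps of one class the same bonds change and the same ones share an atom; the members have at most 10 non-hydrogen atoms. What is the reactant? It is a single open-chain molecule. C2 carries a methyl group and a hydrogen, and it is bonded to N8 and to C6. C6 bears two hydroxyl groups and one hydrogen of its own. N8 carries a hydrogen and links C2 to C1. C1 is a methylene carbon with an amino group, and H1 is one of its two hydrogens. What happens to H1? C1-H1 breaks and C6-H1 forms, so H1 ends up on C6. C6-C2 breaks in the same step, and the one molecule becomes two. Where does that leave C6? It now bears H1, its own hydrogen and the two hydroxyl groups, and it is the carbon of methanediol. The other product is drawn with formal charges: C2, bonded to the methyl group, one hydrogen and N8, bears the minus charge, while N8 bears the plus charge and a double bond to C1, and C1 has the amino group and one hydrogen. B3LYP-D3(BJ)/def2-SVP, gas phase, for energies, geometries and harmonic frequencies alike; in this class one molecule passes through the saddle point, and both barriers count from the minimum at the reactant end of the path. The energy that vibrations keep at absolute zero, the zero-point energy, differs between starting point and saddle point: that difference is added to the electronic barrier. -5.5 kcal/mol: that is the correction of this step, whose barrier is 81.1 kcal/mol in electronic energy and 75.6 kcal/mol with zero-point energy. 69 steps counted for the class: a median correction of -5.8 kcal/mol, four in five between -6.5 kcal/mol and -4.4 kcal/mol; this step's correction lies inside that range. For a further step of the class: its electronic barrier less 5.8 kcal/mol, margin 1.4 kcal/mol: enough in at least four of five counted steps. 81.1 kcal/mol less 5.8 kcal/mol leaves 75.3 kcal/mol; computed: 75.6 kcal/mol; the gap, 0.3 kcal/mol, lies inside the margin. With the geometries unchanged, a better level, ωB97M-V/def2-TZVP, gives this step an electronic barrier of 89.8 kcal/mol.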